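Exam question: follow the reaction `O=c1o[cH:3][c:6](-c2ccccc2)[cH:1][cH:8]1.FC(F)(F)[C:2]#[CH:5]>>O=C1O[C@@H:3]2[C:6](c3ccccc3)=[CH:1][C@H:8]1[CH:5]=[C:2]2C(F)(F)F` along its path, from the bonds that change to the height of its barrier.

As drawn, from left to right, this step is a Diels-Alder reaction of a 2-pyrone with an alkyne.

In the pyrone `O=c1[cH:8][cH:1][c:6](-c2ccccc2)[cH:3]o1`, ring atom C3 carries a hydrogen and is bonded to the ring oxygen. C8 also carries a hydrogen and is bonded to the carbonyl carbon. C6, the neighbour of C3, bears the phenyl group, and C1, which carries a hydrogen, links C6 to C8. The ring oxygen and the carbonyl carbon complete the ring between C3 and C8. So C3, C6, C1 and C8 form an unbroken chain of four carbons, and the two ends of that chain, C3 and C8, are the atoms that react. In the alkyne `[CH:5]#[C:2]C(F)(F)F`, C2 bears the trifluoromethyl group and C5 a hydrogen.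

The drawing joins C8 to C5 and C3 to C2, so two bonds form: C8-C5 and C3-C2. The hydrogen-bearing alkyne carbon therefore ends up bonded to the carbon next to the carbonyl group, and the carbon with the trifluoromethyl group to the carbon next to the ring oxygen. The carbonyl carbon and the ring oxygen remain joined and now form a bridge between C3 and C8, which makes the drawn product bicyclic. The phenyl group remains on C6, and the trifluoromethyl group on C2.

Bond orders are Wiberg bond orders in the IAO basis. As drawn, C1-C6 rises to a double bond, C8-C1 and C6-C3 drop to single bonds, and C5-C2 drops from a triple bond to a double bond.

Barriers are counted from the complex of the two partners; unless something else is named they are given in electronic energy, in the gas phase, at B3LYP-D3(BJ)/def2-SVP. The atoms to watch along the path are C8 and C5 on one side, C3 and C2 on the other. 25% into the stretch of the path in which the bonds change, the electronic energy at B3LYP-D3(BJ)/def2-SVP in the gas phase stands at 18.9 kcal/mol above the complex of the two partners; C8-C5 is 2.47 Å long (bond order 0.14), C3-C2 is 2.37 Å long (0.16).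

Where does the transition state lie? The transition state comes at 41% of the stretch of the path in which the bonds change.

How high does it stand? The calculation gives a barrier of 21.6 kcal/mol in electronic energy above the complex of the two partners at B3LYP-D3(BJ)/def2-SVP in the gas phase. Beside it stands a barrier of 23.7 kcal/mol in electronic energy above the complex of the two partners at ωB97M-V/def2-TZVP//B3LYP-D3(BJ)/def2-SVP in the gas phase.

How far have the bond changes come at that point? Judged by how far the bond changes have come at the transition state, 32% on average (under 40% early, over 60% late), the transition state is early; the per cent of the stretch says where it lies on the way, which is another measure. The path runs in one stage.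

Then C8-C5 and C3-C2 come up once more. 97% into the stretch of the path in which the bonds change, the electronic energy at B3LYP-D3(BJ)/def2-SVP in the gas phase stands at 22.5 kcal/mol below the complex of the two partners; C8-C5 is 1.67 Å long (bond order 0.92), C3-C2 is 1.58 Å long (0.93). The point at 97% of that stretch is not the path's end: its energy stands 15.3 kcal/mol above the minimum at the product end of the path. The step has a reaction energy in electronic energy between the minima at the two ends of the path at B3LYP-D3(BJ)/def2-SVP in the gas phase that comes to -37.8 kcal/mol.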